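What does it cost this radical to bond to its own side chain? I write the step down: `c1(ccccc1)[C@@H](CCN1[C@H](C)[C@H]2[C@@H](C1)C2)c1cc(c[c:7]c1OC[CH:2]=[CH2:9])C>>c1cccc(c1)[C@H](c1cc(C)c[c:7]2c1OC[C@H:2]2[CH2:9])CCN1[C@@H]([C@@H]2C[C@@H]2C1)C`

I read the labels. C7 is the ring carbon with the open valence. It sits beside the ring carbon that bears the oxygen. The oxygen carries a methylene group, and that methylene carries C2. C2 is double-bonded to C9, the terminal carbon. On the other side of the oxygen-bearing carbon stands a stereocentre with a phenyl group and a chain ending in a bicyclic amine. A methyl group sits on the aromatic ring too.

The drawing shows an attack of an aryl radical on an allyl group that makes a five-membered ring.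

I list the changes. C2-C7 forms. Nothing breaks. C9-C2 becomes a single bond, and C9 carries the open valence in the product, as a methylene end.

Now my questions. How close are C2 and C7 in the transition state? What has happened to the double bond there? I begin with the reactant, which has C9-C2 of length 1.32 Å at the path's start. The transition state shows C9-C2 measuring 1.34 Å in the transition state and C2-C7 at 2.32 Å at the transition state. The product has C2-C7 measuring 1.52 Å at the product end of the path and C9-C2 at 1.48 Å at the product end of the path.

Next I need the energy.

A neural network potential named OrbMol v2 gave both energies and geometries.

For the energy, gas-phase electronic energy is meant, measured from the starting minimum. How high is the climb? I find a barrier of 2.4 kcal/mol in the calculation. And where does the step come to rest? The computed balance is a reaction energy of -34.8 kcal/mol, from one end of the path to the other. The path started from one starting conformer. The potential was built to copy ωB97M-V with def2-TZVPD.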